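How much energy does it take to bring these two molecules into one ring? I start from the drawing: `C1CC1[N+:2](=[CH2:8])[O-:3].C[C:7](C(F)F)=[O:5]>>C[C@@:7]1(C(F)F)[O:3][N:2](C2CC2)[CH2:8][O:5]1`. The step drawn here, read from left to right, is a 1,3-dipolar cycloaddition of a nitrone to a carbonyl group. Partner A is `[CH2:8]=[N+:2]([O-:3])C1CC1`, which bears N2, O3 and C8, and partner B is `C[C:7](=[O:5])C(F)F`, which bears O5 and C7.

I read the bonds off the structures. I need two new bonds: C8-O5 and O3-C7. C8-N2 drops to a single bond. O5-C7 drops to a single bond. The ring I get has five atoms: C7, O3, N2, C8 and O5. C7 carries a methyl group and a difluoromethyl group. N2 carries a cyclopropyl group. C8 carries two hydrogens and nothing else.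

I write down what is open. How long are the two new bonds at the saddle point? How far has each one come there? Where on the path does the saddle point stand? Does charge move between the partners? What does the climb cost?

I go to the transition state. It is exo, and the reacting atoms form a ring of five atoms. The optimised structure has C8-O5 at 2.00 Å and O3-C7 at 1.77 Å at the transition state. I set that beside the finished ring. The path ends with C8-O5 at 1.43 Å at the product end of the path and O3-C7 at 1.44 Å.

Now the second question. I fix my measure: the bond orders are of Wiberg's kind, in the IAO basis and the charges are IAO charges, at B3LYP-D3(BJ)/def2-SVP. The bond order of O3-C7 at the transition state, 0.54, is larger than that of C8-O5, 0.35. C8-O5 has covered 37% of the way to its product bond order at the transition state, and O3-C7 has covered 56% of the way to its product bond order. The two forming bonds have made 46% of their change in bond order on average, and the calculation assigns a synchronicity of 0.80 at the transition state.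

And what of C8-N2, O5-C7 and N2-O3, the bonds of the old framework? I read a bond order of 1.46 for C8-N2 at the transition state, a bond order of 1.36 for O5-C7 and a bond order of 1.09 for N2-O3.

Where does that place the saddle point between reactants and product? The transition state is central, and along the path the bonds change in one stage.

Next, the charge. I take one atom from each partner. On partner A the path runs from C8 with a charge of -0.23 e at the reactant end of the path to C8 with a charge of -0.05 e at the transition state. On partner B it runs from O5 with a charge of -0.41 e at the reactant end of the path to O5 with a charge of -0.52 e at the transition state.

Now the climb. Energies are given in electronic energy at ωB97M-V/def2-TZVP//B3LYP-D3(BJ)/def2-SVP in the gas phase, unless something else is named, and a barrier is counted from the separated molecules. The calculation gives a 6.0 kcal/mol barrier in electronic energy above the separated molecules at ωB97M-V/def2-TZVP//B3LYP-D3(BJ)/def2-SVP in the gas phase.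

What does it cost to bend each partner into shape, and what comes back once they interact? The 23.0 kcal/mol of electronic energy to distort partner A, the 18.7 kcal/mol of electronic energy to distort partner B and the electronic interaction energy of -37.2 kcal/mol between them add up to the barrier of 4.5 kcal/mol in electronic energy above the separated molecules at B3LYP-D3(BJ)/def2-SVP in the gas phase.

Where does the step end? It ends with a reaction energy in electronic energy between the separate, relaxed molecules of the two sides at ωB97M-V/def2-TZVP//B3LYP-D3(BJ)/def2-SVP in the gas phase that comes to -24.8 kcal/mol.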